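`CC(C)[C:8]#[N+:7][O-:1].FC(F)(F)[C:9]#[CH:6]>>CC(C)[c:8]1[n:7][o:1][cH:6][c:9]1C(F)(F)F`

`CC(C)[C:8]#[N+:7][O-:1].CCO[C:9]#[CH:6]>>CCO[c:9]1[c:8](C(C)C)[n:7][o:1][cH:6]1`

As drawn, from left to right, either reaction is a 1,3-dipolar cycloaddition of a nitrile oxide to an alkyne.

Constant across the pair: the nitrile oxide, with an isopropyl group on C8, C8 triple-bonded to N7, N7 carrying the positive formal charge and bonded to O1, and O1 carrying the negative one. Its partner each time is a terminal alkyne, C9 triple-bonded to C6, with the hydrogen on C6. The bond changes are common to the pair too: C8-C9 forms and O1-C6 forms, so the two end atoms of the nitrile oxide close onto the two alkyne carbons. No bond breaks as drawn. C8-N7 and C9-C6, triple in the reactants, are ring bonds in the products.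

The one change is the group on C9. In the trifluoromethyl member, C9 carries a trifluoromethyl group, attached through its carbon; in the ethoxy member, C9 carries an ethoxy group, attached through its oxygen. Either way the group stands directly on a reacting atom, one end of the new C8-C9 bond. Each product is an isoxazole, a five-membered ring running O1, N7, C8, C9, C6, in which the carbons bearing the isopropyl group and the varied group are neighbours.

No structure is optimised anew in the solvent model: the geometries are the gas-phase ones; the barriers are given in electronic energy, all of them at B3LYP-D3(BJ)/def2-SVP; at 1.0 kcal/mol or less a gap counts as too close to call; a barrier means, for both members, the height above the separated molecules.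

In the gas phase, the trifluoromethyl member has a barrier of 4.7 kcal/mol and the ethoxy member one of 10.0 kcal/mol, a gap of 5.3 kcal/mol with the trifluoromethyl member as the lower.

In a conductor-like polarizable continuum model of acetonitrile the calculation gives 7.9 kcal/mol for the trifluoromethyl member and 13.0 kcal/mol for the ethoxy member; between the two lies a gap of 5.1 kcal/mol, the trifluoromethyl member being the lower.

Set against the gas phase, the conductor-like model of acetonitrile moves the trifluoromethyl member's barrier by +3.2 kcal/mol and the ethoxy member's by +3.0 kcal/mol; taken as the ethoxy member's barrier less the trifluoromethyl member's, the gap is +5.3 kcal/mol in the gas phase and +5.1 kcal/mol in the conductor-like model of acetonitrile, a move of 0.2 kcal/mol.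

Taking the counted pairs of the class together, 342 pairs of 234 reactions, barriers move by 2.0 kcal/mol in the median, gaps by 0.3 kcal/mol, each taken without its sign; in eight of ten pairs the gap moves by 0.9 kcal/mol at most; of the 180 pairs with a called gap in the gas phase the order is the same in the conductor-like model of acetonitrile for 152, the other way round for none and too close to call for 28; this pair is among those counted.

Should a further pair of this class come up, take the gap in the gas phase as the estimate of the gap in the conductor-like model of acetonitrile, usually to within 0.9 kcal/mol; a single barrier is another matter: its median move, 2.0 kcal/mol, is at least twice the gap's, 0.3 kcal/mol; the 0.9 kcal/mol comes from the spread of the gaps' moves and says nothing of the error of the continuum model.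

This pair's own move of the gap, 0.2 kcal/mol, lies within the 0.9 kcal/mol that covers eight cases of ten; the order of the two holds, with the trifluoromethyl member the lower in the gas phase as in the conductor-like model of acetonitrile.

How often such an estimate holds was counted on some computed cases of the class; for further cases it may hold less often.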